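Groups first, in the reaction as drawn: `O=[N+]([O-])c1ccc([C@@H:4]([CH:1]=[CH2:8])[O:5][C:6]#[N:9])cc1>>O=[N+]([O-])c1ccc(/[CH:4]=[CH:1]\[CH2:8][N:9]=[C:6]=[O:5])cc1`. On the left, C4 carries a hydrogen, a benzene ring with a nitro group para to it, the vinyl carbon C1 and the oxygen O5. C1 is doubly bonded to the terminal methylene carbon C8. O5 holds the cyano group, with C6 triply bonded to N9. On the right, the same ring stands on C4, which is now doubly bonded to C1, and C8 is a methylene end bonded to N9. N9, C6 and O5 now form a chain with two double bonds.

Reading across the arrow, N9-C8 forms and O5-C4 breaks. C4-C1 rises to a double bond, C1-C8 drops to a single bond, C6-O5 rises to a double bond, and N9-C6 goes from triple to double. The reacting atoms C4, C1, C8, N9, C6 and O5 form a ring of six atoms at the transition state.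

The step drawn here, read from left to right, is a [3,3]-sigmatropic rearrangement of an allylic cyanate or thiocyanate to an isocyanate or isothiocyanate.

What I want to pin down for later: what is "the barrier" of this one saddle point? How high does it come out, how far does it move with the kind of energy, and where does the count start?

What follows is electronic energy at ωB97M-V/def2-TZVP on geometries from B3LYP-D3(BJ)/def2-SVP in the gas phase wherever nothing else is named, with each barrier counted from the reactant at its lowest located minimum.

Starting from the bare electronic energy, the calculation has a barrier in electronic energy above the reactant at its lowest located minimum at ωB97M-V/def2-TZVP//B3LYP-D3(BJ)/def2-SVP in the gas phase that comes to 18.2 kcal/mol. Next on the ladder stands a barrier in electronic energy with zero-point energy above the reactant at its lowest located minimum at ωB97M-V/def2-TZVP//B3LYP-D3(BJ)/def2-SVP in the gas phase that comes to 17.5 kcal/mol. The enthalpy rung has a barrier in enthalpy above the reactant at its lowest located minimum at ωB97M-V/def2-TZVP//B3LYP-D3(BJ)/def2-SVP in the gas phase that comes to 17.1 kcal/mol. For comparison, going from electronic energy to enthalpy at B3LYP-D3(BJ)/def2-SVP in the gas phase lowers the barrier, counted from the reactant at its lowest located minimum, by 1.1 kcal/mol. Then comes the free energy, with a barrier in free energy (harmonic, 1 atm) above the reactant at its lowest located minimum at ωB97M-V/def2-TZVP//B3LYP-D3(BJ)/def2-SVP in the gas phase that comes to 18.9 kcal/mol. The treatment of low modes is the next setting to change, and that rung has a barrier in free energy (low modes after Grimme, 1 atm) above the reactant at its lowest located minimum at ωB97M-V/def2-TZVP//B3LYP-D3(BJ)/def2-SVP in the gas phase that comes to 18.3 kcal/mol. Going from electronic energy to free energy (low modes after Grimme, 1 atm) at B3LYP-D3(BJ)/def2-SVP in the gas phase moves the barrier, counted from the reactant at its lowest located minimum, by 0.1 kcal/mol, which counts as about the same.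

The standard state of a free energy for a dissolved species is the reference concentration at which its free energy is quoted, in place of a reference pressure for a gas. With that reference, the harmonic treatment has a barrier in free energy (harmonic, 1 M) above the reactant at its lowest located minimum at ωB97M-V/def2-TZVP//B3LYP-D3(BJ)/def2-SVP in the gas phase that comes to 18.9 kcal/mol. The Grimme treatment has a barrier in free energy (low modes after Grimme, 1 M) above the reactant at its lowest located minimum at ωB97M-V/def2-TZVP//B3LYP-D3(BJ)/def2-SVP in the gas phase that comes to 18.3 kcal/mol.

Now the starting point of the count. This is one molecule, with no partners to separate. The calculation also has a barrier in electronic energy above the minimum at the reactant end of the path at ωB97M-V/def2-TZVP//B3LYP-D3(BJ)/def2-SVP in the gas phase that comes to 17.1 kcal/mol.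

Where does the step lead? The step has a reaction energy in electronic energy between the minima at the two ends of the path at ωB97M-V/def2-TZVP//B3LYP-D3(BJ)/def2-SVP in the gas phase that comes to -28.9 kcal/mol. The step also has a reaction energy in electronic energy between the minima at the two ends of the path at B3LYP-D3(BJ)/def2-SVP in the gas phase that comes to -34.7 kcal/mol.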